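`C[C:3]#[N+:7][N-:9]/[CH:1]=[N:2]/c1cccc([N+](=O)[O-])c1`

Two groups stand on the atoms that must meet. A methyl group sits on C3, and a phenyl ring with a nitro group in the meta position sits on N2. C1 lies next to N2 and carries a hydrogen as its only substituent. Between C3 and C1 runs the nitrogen pair N7 and N9, with a formal positive charge on N7 and a formal negative charge on N9. The drawing has C3-N7 as a triple bond and C1-N2 as a double bond. Written with labels, the step is `C[C:3]#[N+:7][N-:9]/[CH:1]=[N:2]/c1cccc([N+](=O)[O-])c1>>C[c:3]1[n:7][n:9][cH:1][n:2]1-c1cccc([N+](=O)[O-])c1`. The step drawn here, read from left to right, is a ring closure of an N-imidoyl nitrile imine to a 4H-1,2,4-triazole. The one bond drawn as forming is C3-N2, and the product as drawn has a five-membered ring with the methyl group and the aryl group on neighbouring ring atoms.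

Two questions stay open from the drawing alone. How high is the barrier to this closure, and what energy separates its two ends? A third concerns the method: how far do those answers differ from level to level on one set of structures? The saddle point and the minima on both sides were optimised at B3LYP-D3(BJ)/def2-SVP, and each other level named here is a single point on those structures. Energies are given in electronic energy at B3LYP-D3(BJ)/def2-SVP in the gas phase and a barrier is counted from the minimum at the reactant end of the path, unless something else is named. The calculation finds a 6.3 kcal/mol barrier in electronic energy above the minimum at the reactant end of the path at B3LYP-D3(BJ)/def2-SVP in the gas phase. The ring closure comes with a -45.8 kcal/mol reaction energy in electronic energy between the minima at the two ends of the path at B3LYP-D3(BJ)/def2-SVP in the gas phase.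

Take B3LYP/6-31G(d) to begin with: the name of the functional stays, the basis set changes, and the dispersion term is gone from the name. Its single point returns a 6.7 kcal/mol barrier in electronic energy above the minimum at the reactant end of the path at B3LYP/6-31G(d)//B3LYP-D3(BJ)/def2-SVP in the gas phase. The two ends of the path are then separated by a -44.9 kcal/mol reaction energy in electronic energy between the minima at the two ends of the path at B3LYP/6-31G(d)//B3LYP-D3(BJ)/def2-SVP in the gas phase. From B3LYP-D3(BJ)/def2-SVP to B3LYP/6-31G(d)//B3LYP-D3(BJ)/def2-SVP the barrier, counted from the minimum at the reactant end of the path, moves by 0.4 kcal/mol: the two values count as about the same; both barriers are in electronic energy in the gas phase.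

The three remaining levels share one basis set and differ in the functional. What does M06-2X/def2-TZVP give for the same saddle point? The answer is a 7.4 kcal/mol barrier in electronic energy above the minimum at the reactant end of the path at M06-2X/def2-TZVP//B3LYP-D3(BJ)/def2-SVP in the gas phase, and the two minima are separated by a -49.3 kcal/mol reaction energy in electronic energy between the minima at the two ends of the path at M06-2X/def2-TZVP//B3LYP-D3(BJ)/def2-SVP in the gas phase. From B3LYP-D3(BJ)/def2-SVP to M06-2X/def2-TZVP//B3LYP-D3(BJ)/def2-SVP the barrier, counted from the minimum at the reactant end of the path, rises by 1.1 kcal/mol; both barriers are in electronic energy in the gas phase.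

Next comes PBE0-D3(BJ)/def2-TZVP, whose name carries a dispersion term again. Its single point yields a 6.0 kcal/mol barrier in electronic energy above the minimum at the reactant end of the path at PBE0-D3(BJ)/def2-TZVP//B3LYP-D3(BJ)/def2-SVP in the gas phase. For the closure as a whole it yields a -50.5 kcal/mol reaction energy in electronic energy between the minima at the two ends of the path at PBE0-D3(BJ)/def2-TZVP//B3LYP-D3(BJ)/def2-SVP in the gas phase. From B3LYP-D3(BJ)/def2-SVP to PBE0-D3(BJ)/def2-TZVP//B3LYP-D3(BJ)/def2-SVP the barrier, counted from the minimum at the reactant end of the path, moves by 0.3 kcal/mol: the two values count as about the same; both barriers are in electronic energy in the gas phase.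

Last comes a 5.0 kcal/mol barrier in electronic energy above the minimum at the reactant end of the path at ωB97M-V/def2-TZVP//B3LYP-D3(BJ)/def2-SVP in the gas phase. The ends of the path stand at a -53.5 kcal/mol reaction energy in electronic energy between the minima at the two ends of the path at ωB97M-V/def2-TZVP//B3LYP-D3(BJ)/def2-SVP in the gas phase. From B3LYP-D3(BJ)/def2-SVP to ωB97M-V/def2-TZVP//B3LYP-D3(BJ)/def2-SVP the barrier, counted from the minimum at the reactant end of the path, falls by 1.3 kcal/mol; both barriers are in electronic energy in the gas phase.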